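Notes to self: in `C[n:7]1[n:1][c:2](-c2cccc(Cl)c2)[o:6][c:9]1=O>>C[N-:7][N+:1]#[C:2]c1cccc(Cl)c1.O=[C:9]=[O:6]` a methyl group stands on N7, a meta-chlorophenyl group stands on C2, and C9 carries an exocyclic carbonyl oxygen.

The step drawn here, read from left to right, is a loss of carbon dioxide from a 1,3,4-oxadiazol-2(3H)-one to a nitrile imine.

On the left stands one neutral molecule, `C[n:7]1[n:1][c:2](-c2cccc(Cl)c2)[o:6][c:9]1=O`, with a five-membered ring holding two nitrogens, one oxygen and two carbons. On the right stand two molecules: `C[N-:7][N+:1]#[C:2]c1cccc(Cl)c1`, an open chain apart from its aryl ring, and `O=[C:9]=[O:6]`. The open-chain product is neutral overall and is drawn with formal charges, negative on N7 and positive on N1. Two ring bonds break: C2-O6 and N7-C9. These two cuts divide the ring atoms into N7, N1 and C2, which end up in the nitrile imine, and C9 and O6, which end up in the carbon dioxide. No bond appears between atoms that were unbonded on the left. C9-O6 rises to a double bond, giving C9 two double bonds to oxygen, one of them the old carbonyl. C2-N1, drawn as a double bond in the ring, is drawn as a triple bond on the right. With N7-C9 gone, N7 has two bonds as drawn, and with C2-O6 gone, C2 has two neighbours.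

A single level serves throughout, B3LYP-D3(BJ)/def2-SVP in the gas phase, for geometries and harmonic frequencies too; both reaction energies are taken between the separate, relaxed molecules of the two sides, the reactant side's energy being taken off the product side's; in this class one molecule becomes two; 298.15 K, every species an ideal gas at 1 atm. For this step the calculation gives a reaction energy of 49.8 kcal/mol in electronic energy and of 33.2 kcal/mol in free energy: its correction is -16.6 kcal/mol. -13.9 kcal/mol is the entropy term by itself: splitting one molecule into two trades vibration for translation and rotation; beside the entropy term stands -2.7 kcal/mol of zero-point energy and thermal enthalpy. Leaving the class aside and counting all 8,144 computed steps in which one molecule becomes two, none larger than 24 non-hydrogen atoms, the median correction is -15.1 kcal/mol, four in five from -17.1 kcal/mol to -13.3 kcal/mol; without a class to go by, the estimate is the electronic reaction energy less 15.1 kcal/mol, give or take 2.0 kcal/mol. The margin is too narrow for some kinds of splitting, though, which take off about 18 kcal/mol. Within the class, over 111 counted steps, the correction has its median at -16.4 kcal/mol; -16.9 kcal/mol to -15.7 kcal/mol holds four of five; this step's own correction lies inside that range. To estimate the reaction energy in free energy of a further step of this class, take 16.4 kcal/mol off its electronic reaction energy and allow 0.7 kcal/mol, as far as that range reaches from the median; it is the correction's spread that the margin measures: how accurate the reaction energy is at this level is another matter. Worked on this step, the rule by the count of molecules gives 34.7 kcal/mol; computed: 33.2 kcal/mol; 1.5 kcal/mol apart, inside the count's margin of 2.0 kcal/mol. By the class's rule the estimate is 49.8 kcal/mol less 16.4 kcal/mol, or 33.4 kcal/mol: a gap of 0.2 kcal/mol to the computed 33.2 kcal/mol, inside that rule's margin of 0.7 kcal/mol; on this step the class's rule is the closer of the two.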